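In `COC(OC)/[CH:5]=[CH:1]/[CH2:6][S@+:7](C)[CH2-:4]>>COC(OC)[C@H:5]([CH2:4][S:7]C)[CH:1]=[CH2:6]` you have to make one bond, C5-C4, and break one, C6-S7. What else changes between the two sides? C5-C1 drops to a single bond and C1-C6 rises to a double bond. Now follow the atoms. On the left, C4 is the carbon with the formal negative charge, bonded to the positively charged sulfur S7, which also carries a methyl group and C6. C5 carries the carbon with the two methoxy groups. On the right, S7 is a neutral sulfur between its methyl group and C4, C5 holds C4, C1 and that same methoxy-bearing carbon, and C1 and C6 make up the terminal double bond. As drawn, from left to right, this step is a [2,3]-sigmatropic rearrangement of an allylic sulfonium or ammonium ylide. At the saddle point the reacting atoms form a ring of five atoms.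

The saddle point and the minima on both sides were optimised at B3LYP-D3(BJ)/def2-SVP, and every other level you meet here is a single point on those geometries. So what are you asking? How high is the barrier, what is the reaction energy, and how far does each number differ from level to level? What follows is electronic energy at B3LYP-D3(BJ)/def2-SVP in the gas phase wherever nothing else is named, with each barrier counted from the reactant at its lowest located minimum.

Begin at the geometry's own level, where the step has a barrier in electronic energy above the reactant at its lowest located minimum at B3LYP-D3(BJ)/def2-SVP in the gas phase that comes to 1.7 kcal/mol. From left to right it comes with a reaction energy of -54.0 kcal/mol in electronic energy between the separate, relaxed molecules of the two sides at B3LYP-D3(BJ)/def2-SVP in the gas phase.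

What if you change the functional and keep the basis set? Then the step has a barrier in electronic energy above the reactant at its lowest located minimum at PBE0-D3(BJ)/def2-SVP//B3LYP-D3(BJ)/def2-SVP in the gas phase that comes to 2.3 kcal/mol. Its two sides are separated by a reaction energy of -55.8 kcal/mol in electronic energy between the separate, relaxed molecules of the two sides at PBE0-D3(BJ)/def2-SVP//B3LYP-D3(BJ)/def2-SVP in the gas phase. In electronic energy in the gas phase, the change from B3LYP-D3(BJ)/def2-SVP to PBE0-D3(BJ)/def2-SVP//B3LYP-D3(BJ)/def2-SVP moves the barrier, counted from the reactant at its lowest located minimum, by 0.6 kcal/mol, which counts as about the same.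

Now change both functional and basis set, and the saddle point stands at a barrier in electronic energy above the reactant at its lowest located minimum at ωB97X-D/6-311+G(d,p)//B3LYP-D3(BJ)/def2-SVP in the gas phase that comes to 2.6 kcal/mol. For the whole step you read a reaction energy of -60.2 kcal/mol in electronic energy between the separate, relaxed molecules of the two sides at ωB97X-D/6-311+G(d,p)//B3LYP-D3(BJ)/def2-SVP in the gas phase. In electronic energy in the gas phase, the change from B3LYP-D3(BJ)/def2-SVP to ωB97X-D/6-311+G(d,p)//B3LYP-D3(BJ)/def2-SVP moves the barrier, counted from the reactant at its lowest located minimum, by 0.9 kcal/mol, which counts as about the same.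

Keep that basis set and change the functional, and the step shows a barrier in electronic energy above the reactant at its lowest located minimum at M06-2X/6-311+G(d,p)//B3LYP-D3(BJ)/def2-SVP in the gas phase that comes to 2.4 kcal/mol. Its two sides come with a reaction energy of -58.8 kcal/mol in electronic energy between the separate, relaxed molecules of the two sides at M06-2X/6-311+G(d,p)//B3LYP-D3(BJ)/def2-SVP in the gas phase. In electronic energy in the gas phase, the change from B3LYP-D3(BJ)/def2-SVP to M06-2X/6-311+G(d,p)//B3LYP-D3(BJ)/def2-SVP moves the barrier, counted from the reactant at its lowest located minimum, by 0.7 kcal/mol, which counts as about the same.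

And if you keep that functional and change the basis set? Then the saddle point stands at a barrier in electronic energy above the reactant at its lowest located minimum at M06-2X/def2-TZVP//B3LYP-D3(BJ)/def2-SVP in the gas phase that comes to 3.1 kcal/mol. The whole step carries a reaction energy of -54.2 kcal/mol in electronic energy between the separate, relaxed molecules of the two sides at M06-2X/def2-TZVP//B3LYP-D3(BJ)/def2-SVP in the gas phase. In electronic energy in the gas phase, the change from B3LYP-D3(BJ)/def2-SVP to M06-2X/def2-TZVP//B3LYP-D3(BJ)/def2-SVP raises the barrier, counted from the reactant at its lowest located minimum, by 1.4 kcal/mol.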